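Student: Which of all the numbers quoted for this step is the barrier?

Tutor: Start from the bonds in `C/[N:8]=[N+:9](\C)[N-:3]C.C[C:5]#[CH:2]>>C[N:8]1[N:9](C)[N:3](C)[C:5](C)=[CH:2]1`. N8-C2 and N3-C5 have to form. Those two new bonds close a ring of five atoms: N8, N9, N3, C5 and C2. N8-N9 drops to a single bond. The triple bond C2-C5 ends as a double bond, with the methyl group on C5 and the hydrogen on C2. The methyl groups on N8, N9 and N3 stay where they are, and the plus charge on N9 and the minus charge on N3 are gone in the drawn product.

The step drawn here, read from left to right, is a 1,3-dipolar cycloaddition of an azimine to an alkyne.

Between the two sides lies one saddle point, and every number you have met belongs to it. So the questions are these. How high does it stand? In which kind of energy, and counted from where? How far does the number move with the kind of energy, with the level, with the medium?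

Let us fix a starting convention: what follows is electronic energy at ωB97M-V/def2-TZVP on geometries from B3LYP-D3(BJ)/def2-SVP in the gas phase wherever nothing else is named, with each barrier counted from the separated molecules. On that convention the step has a barrier of 20.4 kcal/mol in electronic energy above the separated molecules at ωB97M-V/def2-TZVP//B3LYP-D3(BJ)/def2-SVP in the gas phase.

Now keep the saddle point and change the kind of energy. The next kind carries the zero-point energy, and there the step stands at a barrier of 21.5 kcal/mol in electronic energy with zero-point energy above the separated molecules at ωB97M-V/def2-TZVP//B3LYP-D3(BJ)/def2-SVP in the gas phase. Enthalpy comes next, with a barrier of 21.0 kcal/mol in enthalpy above the separated molecules at ωB97M-V/def2-TZVP//B3LYP-D3(BJ)/def2-SVP in the gas phase. Then the step reaches free energy, where the calculation places a barrier of 32.9 kcal/mol in free energy (harmonic, 1 atm) above the separated molecules at ωB97M-V/def2-TZVP//B3LYP-D3(BJ)/def2-SVP in the gas phase.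

The soft vibrations can be handled in another way. In the treatment after Grimme, the entropy of each vibration lies between that of a harmonic oscillator and that of a free rotor, the softer the vibration the closer to the rotor, while zero-point energy and enthalpy stay harmonic. That treatment brings a barrier of 33.0 kcal/mol in free energy (low modes after Grimme, 1 atm) above the separated molecules at ωB97M-V/def2-TZVP//B3LYP-D3(BJ)/def2-SVP in the gas phase.

The standard state is the remaining choice, and with it the step has a barrier of 31.0 kcal/mol in free energy (harmonic, 1 M) above the separated molecules at ωB97M-V/def2-TZVP//B3LYP-D3(BJ)/def2-SVP in the gas phase. Beside it stands a barrier of 31.1 kcal/mol in free energy (low modes after Grimme, 1 M) above the separated molecules at ωB97M-V/def2-TZVP//B3LYP-D3(BJ)/def2-SVP in the gas phase.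

Next, hold the geometries and change the level. The barrier in electronic energy above the separated molecules in the gas phase, always with the saddle point and the minima on both sides as optimised at B3LYP-D3(BJ)/def2-SVP, comes to 16.1 kcal/mol at B3LYP-D3(BJ)/def2-SVP, 15.0 kcal/mol at B3LYP-D3(BJ)/6-31G(d), 21.2 kcal/mol at ωB97X-D/6-311+G(d,p) and 20.4 kcal/mol at ωB97M-V/def2-TZVP. Set against the level of the geometries, the two other levels can be read as shifts. Going from B3LYP-D3(BJ)/def2-SVP to B3LYP-D3(BJ)/6-31G(d)//B3LYP-D3(BJ)/def2-SVP, in electronic energy in the gas phase, lowers the barrier, counted from the separated molecules, by 1.1 kcal/mol. Going from B3LYP-D3(BJ)/def2-SVP to ωB97X-D/6-311+G(d,p)//B3LYP-D3(BJ)/def2-SVP, in electronic energy in the gas phase, raises the barrier, counted from the separated molecules, by 5.1 kcal/mol.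

Then comes the medium. Going from the gas phase to a conductor-like polarizable continuum model of acetonitrile at B3LYP-D3(BJ)/def2-SVP, in electronic energy, raises the barrier, counted from the separated molecules, by 3.8 kcal/mol, and going from the gas phase to the SMD (solvation model based on density) continuum model of acetonitrile at B3LYP-D3(BJ)/def2-SVP, in electronic energy, raises the barrier, counted from the separated molecules, by 3.1 kcal/mol. For the other solvent, going from the gas phase to a conductor-like polarizable continuum model of toluene at B3LYP-D3(BJ)/def2-SVP, in electronic energy, raises the barrier, counted from the separated molecules, by 2.1 kcal/mol, and going from the gas phase to the SMD (solvation model based on density) continuum model of toluene at B3LYP-D3(BJ)/def2-SVP, in electronic energy, raises the barrier, counted from the separated molecules, by 1.2 kcal/mol.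

Where does the step lead? It ends in the ring `CC1=CN(C)N(C)N1C`. The step shows a reaction energy in electronic energy between the minima at the two ends of the path at B3LYP-D3(BJ)/def2-SVP in the gas phase that comes to -39.4 kcal/mol. The path has a reaction energy in electronic energy between the minima at the two ends of the path at ωB97M-V/def2-TZVP//B3LYP-D3(BJ)/def2-SVP in the gas phase that comes to -41.3 kcal/mol.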